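`F[C:5]1=[CH:10][CH2:9][CH:3]=[CH:2][CH2:6]1>>F[c:5]1[cH:10][cH:9][cH:3][cH:2][cH:6]1.[H][H]`

`COc1cccc([C:5]2=[CH:10][CH2:9][CH:3]=[CH:2][CH2:6]2)c1>>COc1cccc(-[c:5]2[cH:10][cH:9][cH:3][cH:2][cH:6]2)c1.[H][H]`

One class holds both reactions shown: taken from left to right as drawn, either one is a loss of dihydrogen from a cyclohexa-1,4-diene to an arene.

The single change between the fluoro member and the 3-methoxyphenyl member is the group on C5: a fluoro group in the one, a 3-methoxyphenyl group in the other. The left-hand side of each reaction is one molecule, a six-membered ring running C5, C10, C9, C3, C2, C6, with double bonds at C10-C5 and C2-C3. C9 and C6 are its two saturated ring carbons; C9 carries H9 and C6 carries H6. The right-hand side is two molecules: dihydrogen and an arene that bears the group on C5. In both reactions H9-H6 forms, while H9-C9 and C6-H6 break. C9-C10, C9-C3, C5-C6 and C6-C2, drawn single on the left-hand side, gain double-bond character in the arene ring. On the left-hand side the group sits on C5, an end of the ring bonds C10-C5 and C5-C6. This places it next to C6, which loses H6, and two ring bonds from C9, which loses H9. On the right-hand side it stands on the same ring atom of the arene.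

The four reaction energies are electronic energies, computed for the gas phase; one definition serves both members: right-hand side less left-hand side, taken between the separate, relaxed molecules of the two sides; at neither level is a structure relaxed again: reactants and products stand as optimised at B3LYP-D3(BJ)/def2-SVP; reaction energies are ranked with their signs, the more negative being the lower, and not ranked at 1.0 kcal/mol or less apart. For the reaction energy at B3LYP-D3(BJ)/def2-SVP the calculation returns -0.3 kcal/mol for the fluoro member and -1.8 kcal/mol for the 3-methoxyphenyl member; the 3-methoxyphenyl member's reaction energy is the lower of the two, by 1.5 kcal/mol. At B3LYP-D3(BJ)/def2-TZVP the fluoro member shows a reaction energy of -1.9 kcal/mol, the 3-methoxyphenyl member one of -4.0 kcal/mol: the 3-methoxyphenyl member is lower in reaction energy by 2.1 kcal/mol. On paper, the 3-methoxyphenyl member's reaction forwards and the fluoro member's backwards add up to an exchange, whose energy is the 3-methoxyphenyl member's reaction energy less the fluoro member's. From B3LYP-D3(BJ)/def2-SVP to B3LYP-D3(BJ)/def2-TZVP, -1.6 kcal/mol is the shift of the fluoro member's reaction energy and -2.2 kcal/mol that of the 3-methoxyphenyl member's: the difference goes from -1.5 kcal/mol to -2.1 kcal/mol, a change of 0.6 kcal/mol. From 71 reactions of this class 107 pairs were formed and counted: the median sizes are 1.8 kcal/mol for the shift of a reaction energy and 0.2 kcal/mol for the change of a difference; in eight pairs out of ten the change stays at 0.5 kcal/mol or less; a lower member is named at B3LYP-D3(BJ)/def2-SVP in 39 pairs; at B3LYP-D3(BJ)/def2-TZVP that member stays lower in 37, gives way in none, and the call is too close in 2; this pair was itself counted for the class. On a further pair from this class, the difference at B3LYP-D3(BJ)/def2-SVP serves as the estimate at B3LYP-D3(BJ)/def2-TZVP, to within 0.5 kcal/mol eight times out of ten; of the 39 ranked pairs the ranking survives in 37; a difference changes by 0.2 kcal/mol in the median, a reaction energy on its own shifts by 1.8 kcal/mol: at least twice as much; the 0.5 kcal/mol reflects how the differences scatter, not how accurate either level is. This pair: a change of 0.6 kcal/mol in the difference, outside the 0.5 kcal/mol that covers eight pairs in ten; the ranking is the same both times: the 3-methoxyphenyl member lies lower at B3LYP-D3(BJ)/def2-SVP and at B3LYP-D3(BJ)/def2-TZVP.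

How often such an estimate holds was counted on some computed cases of the class; for further cases it may hold less often.

On the same geometries the more reliable ωB97M-V/def2-TZVP gives reaction energies of +2.4 kcal/mol for the fluoro member and +0.4 kcal/mol for the 3-methoxyphenyl member. In electronic energy the step for the fluoro member is therefore uphill, not downhill.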